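Student: When acetate meets a benzylic bromide, what happens to the bonds at the benzylic carbon along the way, and how high is the barrier?

Start with what the drawings show. The two partners are `C[C:7](=O)[O-:1]` and `Fc1ccc([CH2:4][Br:6])cc1`. In the acetate, O1 carries the formal negative charge and is attached to C7, the carboxylate carbon, which also bears a methyl group and a doubly bonded oxygen. In the bromide, C4 is a methylene carbon. It holds two hydrogens, the bromine Br6, and a benzene ring whose fluorine sits opposite the methylene group. The products are `C[C:7](=O)[O:1][CH2:4]c1ccc(F)cc1` and `[Br-:6]`. Comparing the two sides, you can read off the changes directly: O1-C4 forms, and C4-Br6 breaks. The negative charge that was drawn on O1 ends up on Br6, which leaves as bromide. The ring, the fluorine and the methyl group are drawn the same on both sides.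

That leaves several things open which the drawings alone cannot tell you. Does the exchange at C4 run through one stage or several? Where on the path does the transition state lie? How long are the two bonds at C4 at chosen points of the path, and what does it cost in energy to get there?

Two conventions are needed for the walk along the path. For the bonds, by bond order is meant the Wiberg bond order in the IAO basis, by charge the IAO charge. For the energies, what follows is electronic energy at B3LYP-D3(BJ)/ma-def2-SVP (with p functions on hydrogen) in a conductor-like polarizable continuum model of acetonitrile wherever nothing else is named, with each barrier counted from the complex of the two partners; the geometries were optimised in that medium too.

On the overall form of the path, the path has a single stage.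

Now follow it from the reactant end, and keep your eye on C4 with its two neighbours, the oxygen on one hand and the bromine on the other. In the calculation, at 26% of the stretch of the path in which the bonds change the electronic energy at B3LYP-D3(BJ)/ma-def2-SVP (with p functions on hydrogen) in a conductor-like polarizable continuum model of acetonitrile is 8.6 kcal/mol above the complex of the two partners, with O1-C4 at 2.46 Å (bond order 0.10), C4-Br6 at 2.34 Å (0.64).

The next thing to ask is where the top of the path is. According to the computed profile, the transition state comes at 41% of the stretch of the path in which the bonds change. As to its character, judged by how far the bond changes have come, the transition state is early.

Move on past that place and look again at the same two distances and bond orders at C4. Here at 50% of the stretch of the path in which the bonds change the electronic energy at B3LYP-D3(BJ)/ma-def2-SVP (with p functions on hydrogen) in a conductor-like polarizable continuum model of acetonitrile is 9.1 kcal/mol above the complex of the two partners, with O1-C4 at 2.17 Å (bond order 0.29), C4-Br6 at 2.60 Å (0.34). Set the two points side by side yourself and read off what each bond has done between them.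

You can also ask of each bond separately where its own change reaches the midpoint. For the bond to oxygen, O1-C4 is half changed at 64% of the stretch of the path in which the bonds change. For the bond to bromine, C4-Br6 is half changed at 41% of that stretch.

Finally, your question about the height. The path's own top corresponds to a 9.7 kcal/mol barrier in electronic energy above the complex of the two partners at B3LYP-D3(BJ)/ma-def2-SVP (with p functions on hydrogen) in a conductor-like polarizable continuum model of acetonitrile. Energies recomputed on the same geometries with a second method yield a 13.4 kcal/mol barrier in electronic energy above the complex of the two partners at ωB97M-V/def2-TZVP//B3LYP-D3(BJ)/ma-def2-SVP (with p functions on hydrogen) in a conductor-like polarizable continuum model of acetonitrile.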